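`CO[B:3](OC)[C@H:9]1[CH:8]=[CH:2][C:1](Br)=[CH:6]1`

B3-C8 and B3-C9 are the two bonds at stake here: which must be made, and which broken? Read the drawing: `CO[B:3](OC)[C@H:9]1[CH:8]=[CH:2][C:1](Br)=[CH:6]1>>CO[B:3](OC)[C@@H:8]1[CH:9]=[CH:6][C:1](Br)=[CH:2]1`. You see that B3-C8 forms and B3-C9 breaks. As drawn, from left to right, this step is a [1,5]-sigmatropic shift of a boryl group around a cyclopentadiene ring. The two sides of this step are mirror images of one molecule, which a drawing without stereo marks does not show: the step is degenerate. What exactly do you have in the reactant? You have a five-membered carbon ring made up of C9, C8, C2, C1 and C6. C9 is its one saturated ring atom, and it bears B3 and one hydrogen. The ring's two double bonds are C8-C2 and C1-C6, and the single bond C2-C1 links them. Bromine is attached to C1. And what does boron carry? B3 carries two methoxy groups. Where does the boron go? C8 is a direct ring neighbour of C9, and in the product C8 bears B3 and one hydrogen, while C9 bears one hydrogen alone. Which ring bonds change? C8-C2 drops to a single bond, and so does C1-C6. C9-C6 rises to a double bond, and so does C2-C1. Geometries from B3LYP-D3(BJ)/def2-SVP; on them electronic energies in the gas phase, barriers from the reactant at its lowest located minimum. The barrier of this step: 16.5 kcal/mol at B3LYP-D3(BJ)/def2-SVP; 17.6 kcal/mol at B3LYP-D3(BJ)/def2-TZVP; the move, +1.1 kcal/mol. Computed alike, 92 steps of its class show a median move of +0.8 kcal/mol; between +0.3 kcal/mol and +1.5 kcal/mol fall eight of ten moves: this step lies inside that span. For a next step computed alike, put the B3LYP-D3(BJ)/def2-TZVP barrier at the B3LYP-D3(BJ)/def2-SVP barrier plus the class's median, allowance 0.7 kcal/mol: for eight of ten or more of the counted steps the allowance was enough. Left as they are, this step's two barriers are 1.1 kcal/mol apart; the sum comes to 17.3 kcal/mol with the median, 0.3 kcal/mol away: within the allowance. This step is itself among the 92 steps counted.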